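`CC(C)/[CH:3]=[S+:4]/[O-:9].CC(C)O[CH:5]=[CH2:2]>>CC(C)O[C@H:5]1[C@H:3](C(C)C)[S:4][O:9][CH2:2]1`

`CC(C)/[CH:3]=[S+:4]/[O-:9].C1CC([CH:5]=[CH2:2])C1>>CC(C)[C@H:3]1[S:4][O:9][CH2:2][C@@H:5]1C1CCC1`

The pair shown is made of two reactions of a single class: from left to right as drawn, a 1,3-dipolar cycloaddition of a sulfine (a thiocarbonyl oxide) to an alkene each time.

The single change between the two reactions is the group on C5: the isopropoxy member carries an isopropoxy group there, joined through its oxygen, and the cyclobutyl member carries a cyclobutyl group, joined through a ring carbon. On the left-hand side of each reaction stand two separate molecules. One is the sulfine, in which C3 bears an isopropyl group and is double-bonded to S4, with S4 formally positive and the attached O9 formally negative. The other is the alkene, with its double bond between C5 and the terminal methylene carbon C2. On the right-hand side stands one neutral molecule containing a saturated ring of five atoms, linked in the order C5, C3, S4, O9, C2. Two bonds form: C3-C5 and O9-C2. C3-S4 drops to a single bond, C5-C2 drops to a single bond, and the formal charges on S4 and O9 are gone. The changed group stands directly on C5, an atom whose bonds change: on the left-hand side this is an alkene carbon, and on the right-hand side a ring carbon bonded to C3 and C2.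

The four numbers rest on the structures optimised at B3LYP-D3(BJ)/def2-SVP; lower means more negative or less positive, and a lower member is named only where the two differ by more than 1.0 kcal/mol; only the level changes; the reaction energies stay electronic and in the gas phase; either member's reaction energy is a difference between the separate, relaxed molecules of the two sides: right-hand side less left-hand side. Taken at M06-2X/def2-TZVP, the reaction energy is -31.6 kcal/mol in the isopropoxy member's case and -37.0 kcal/mol in the cyclobutyl member's: the cyclobutyl member is lower in reaction energy by 5.4 kcal/mol. The reaction energies at ωB97M-V/def2-TZVP are -31.1 kcal/mol (the isopropoxy member) and -36.3 kcal/mol (the cyclobutyl member); the two differ by 5.2 kcal/mol, with the cyclobutyl member the lower. The difference, the cyclobutyl member's reaction energy less the isopropoxy member's, is what a formal exchange would cost or give: the cyclobutyl member's reaction forwards together with the isopropoxy member's backwards. Putting ωB97M-V/def2-TZVP in place of M06-2X/def2-TZVP shifts the isopropoxy member's reaction energy by +0.5 kcal/mol and the cyclobutyl member's by +0.7 kcal/mol; with its sign, the difference is -5.4 kcal/mol before and -5.2 kcal/mol after the change, 0.2 kcal/mol apart. For 480 pairs from 376 reactions of the class, the median shift of a reaction energy is 0.6 kcal/mol in size, the median change of a difference 0.3 kcal/mol; eight in ten differences change by 0.7 kcal/mol or less; a lower member is named at M06-2X/def2-TZVP in 354 pairs; at ωB97M-V/def2-TZVP that member stays lower in 334, gives way in none, and the call is too close in 20; this pair was itself counted. Looking ahead to the next pair of this class, take the difference as it stands at M06-2X/def2-TZVP and use that value at ωB97M-V/def2-TZVP: eight pairs out of ten stay within 0.7 kcal/mol; the lower member stays the lower in 334 of 354 pairs that can be ranked; single reaction energies are shifted at least twice as much, 0.6 kcal/mol against 0.3 kcal/mol in the median; agreement between the two settings is counted; the accuracy of either level is a separate matter. Held against that rule, this pair's difference changes by 0.2 kcal/mol, within the rule's 0.7 kcal/mol; and the cyclobutyl member keeps the lower reaction energy from M06-2X/def2-TZVP to ωB97M-V/def2-TZVP.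

How often such an estimate holds was counted on some computed cases of the class; for further cases it may hold less often.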